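In `C=[C:3]([NH:9]C)[CH2:1]O>>C=[C:3]([NH2+:9]C)[CH-:1]O`, N9-H1 has to be made and C1-H1 broken. The bonds that change in this step: a hydrogen-nitrogen bond forms and a carbon-hydrogen bond breaks; the members of its class, steps that start from one molecule, drawn from two public data sets and recomputed here, share this pattern. Membership goes by the changing bonds and by which of them share an atom, not by what else the molecule bears; the largest member has 9 non-hydrogen atoms.

What is the reactant? It is a single open-chain molecule with no formal charge on any atom, `C=[C:3]([CH2:1]O)[NH:9]C`. Its centre is C3, which carries a methylene end through a double bond, and also N9 and C1.

What sits at the reacting atoms? C1 bears the hydroxyl group and two hydrogens, of which H1 is one. N9 bears a methyl group and one hydrogen of its own, besides its link to C3. C3 itself bears no hydrogen.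

Where does H1 go? It passes from C1 to N9, two atoms that have no bond between them and share C3 as their neighbour. At the saddle point C1, C3, N9 and H1 form a ring of four atoms.

What is new in the product? In `C=[C:3]([CH-:1]O)[NH2+:9]C`, N9 bears two hydrogens and a positive formal charge, and C1 bears a single hydrogen and a negative formal charge. Both charges stand in one molecule, on the two atoms that C3 links.

Both barriers are electronic energies in the gas phase, counted from the minimum at the reactant end of the path, on geometries from B3LYP-D3(BJ)/def2-SVP. At M06-2X/def2-TZVP this step's barrier is 80.6 kcal/mol, at ωB97M-V/def2-TZVP 80.2 kcal/mol: a move by -0.4 kcal/mol. In its class, 223 steps computed alike, the same change comes to -1.2 kcal/mol in the median and to between -2.5 kcal/mol and 0.0 kcal/mol in eight of ten: this step lies inside that span. Here the allowance outweighs the class's median move, -1.2 kcal/mol; for a next step computed alike expect the barrier at ωB97M-V/def2-TZVP within 1.3 kcal/mol of its barrier at M06-2X/def2-TZVP plus the class's median: of the steps counted, eight of ten or more bear that out. If nothing is added, this step's barrier at M06-2X/def2-TZVP is 0.4 kcal/mol off the one at ωB97M-V/def2-TZVP; with the median added the sum reads 79.4 kcal/mol and misses by 0.8 kcal/mol: within the allowance; on this step the median added makes the miss larger, not smaller. This step is itself among the 223 steps counted.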